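Two bonds have to be dealt with in `Clc1cccc([C@H:3]([CH:8]=[CH2:9])[O:4][C:7](C(Cl)(Cl)Cl)=[NH:6])c1>>Clc1cccc(/[CH:3]=[CH:8]\[CH2:9][NH:6][C:7](C(Cl)(Cl)Cl)=[O:4])c1`: N6-C9 is the one to make and O4-C3 the one to break. The step drawn here, read from left to right, is a [3,3]-sigmatropic rearrangement of an allylic imidate to an amide (the Overman type).

On the left stands the imidate. C3 is a stereocentre with four different partners: one hydrogen, O4, C8 of a vinyl group, and a benzene ring that has a chlorine meta to the point of attachment. C3 is the carbon next to the ring and next to the alkene at once. O4 links C3 to C7. C7 carries a trichloromethyl group and a double bond to N6, and N6 bears one hydrogen. Reading along the chain from the nitrogen, N6, C7, O4, C3, C8 and C9 are six atoms in a row, with N6 at one end and the methylene end of the alkene, C9, at the other.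

On the right stands an isomer of that molecule, a trichloroacetamide. C7-O4 rises to a double bond and N6-C7 drops to a single bond, which makes C7 the carbonyl carbon and O4 the carbonyl oxygen. N6 is now the amide nitrogen, bearing one hydrogen and joined to C9 through the new bond. C9 has become a methylene carbon between N6 and C8. With O4-C3 gone, C3-C8 rises to a double bond and C8-C9 drops to a single bond. C3 is now an alkene carbon bearing one hydrogen and the chlorinated ring, and the stereocentre of the imidate is gone. The ring on C3 and the carbon C9 on C8 are drawn cis across this double bond.

The energies are electronic, in the gas phase; by reaction energy is meant the difference between the reactant and the product, each at its lowest located minimum; one set of geometries, optimised at B3LYP-D3(BJ)/def2-SVP, serves both levels. This step's reaction energy reads -22.5 kcal/mol at B3LYP-D3(BJ)/def2-SVP and -19.9 kcal/mol at B3LYP-D3(BJ)/def2-TZVP; that is a shift of +2.6 kcal/mol. For this class (279 counted steps), shifts run from +0.6 kcal/mol to +2.5 kcal/mol in eight cases of ten, with a median of +1.6 kcal/mol; this step is among those counted and lies over that span. On a further step of the class, the reaction energy at B3LYP-D3(BJ)/def2-TZVP is estimated as the one at B3LYP-D3(BJ)/def2-SVP plus 1.6 kcal/mol, with a margin of 1.0 kcal/mol (how far the span above reaches from its median); what the margin covers is the shift's spread among the counted steps, not the error of either level. Worked on this step, -22.5 kcal/mol plus 1.6 kcal/mol makes -20.9 kcal/mol; at B3LYP-D3(BJ)/def2-TZVP the calculation gives -19.9 kcal/mol, 1.0 kcal/mol away, inside the margin; since the margin is the span's longer side, a step beyond the end nearer the median can still lie inside it.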